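Let us begin with the left-hand structure, `COC[C:6](=[O:3])[C@:8]1([O-:7])CC[CH2:4]1`. C8 is a ring carbon that carries the negatively charged oxygen O7. Bonded to C8 is C6, a carbonyl carbon with the oxygen O3 and a methoxymethyl group on it. C4 is a ring methylene, and it is bonded to C8. The right-hand structure is `COC[C@@:6]1([O-:3])[C:8](=[O:7])CC[CH2:4]1`. There C6 carries the negatively charged O3 and the methoxymethyl group, and C8 is the carbonyl carbon with O7. The left structure holds a four-membered ring; the right structure holds a five-membered ring.

Reading across the board, C8-C4 breaks and C4-C6 forms. O7-C8 rises to a double bond, and C6-O3 drops to a single bond. As drawn, from left to right, this step is an alpha-ketol rearrangement of an alkoxide, a carbon group passing from the carbinol carbon to the carbonyl carbon.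

Now we ask how high this step is. Once we have a number, what kind of energy is it? And from which point does the count begin?

For our first number, unless something else is named, barriers are counted from the reactant at its lowest located minimum and given in electronic energy, in a conductor-like polarizable continuum model of water, at ωB97M-V/def2-TZVP//B3LYP-D3(BJ)/ma-def2-SVP (with p functions on hydrogen); the geometries were optimised in that medium too. The calculation assigns the step a barrier that comes to 12.9 kcal/mol above the reactant at its lowest located minimum, in electronic energy at ωB97M-V/def2-TZVP//B3LYP-D3(BJ)/ma-def2-SVP (with p functions on hydrogen) in a conductor-like polarizable continuum model of water.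

Now we walk through the kinds of energy, one rung at a time. With zero-point energy on board, the same saddle point has a barrier that comes to 12.1 kcal/mol above the reactant at its lowest located minimum, in electronic energy with zero-point energy at ωB97M-V/def2-TZVP//B3LYP-D3(BJ)/ma-def2-SVP (with p functions on hydrogen) in a conductor-like polarizable continuum model of water. Enthalpy is the next rung, and there the step carries a barrier that comes to 11.9 kcal/mol above the reactant at its lowest located minimum, in enthalpy at ωB97M-V/def2-TZVP//B3LYP-D3(BJ)/ma-def2-SVP (with p functions on hydrogen) in a conductor-like polarizable continuum model of water. We can also look at this rung at the level used for the geometries: at B3LYP-D3(BJ)/ma-def2-SVP (with p functions on hydrogen) in a conductor-like polarizable continuum model of water, enthalpy in place of electronic energy moves the barrier, counted from the reactant at its lowest located minimum, by 1.0 kcal/mol: the two values count as about the same. Going on to free energy, we write down a barrier that comes to 12.8 kcal/mol above the reactant at its lowest located minimum, in free energy (harmonic, 1 atm) at ωB97M-V/def2-TZVP//B3LYP-D3(BJ)/ma-def2-SVP (with p functions on hydrogen) in a conductor-like polarizable continuum model of water. For the low modes we take the treatment after Grimme and write a barrier that comes to 12.5 kcal/mol above the reactant at its lowest located minimum, in free energy (low modes after Grimme, 1 atm) at ωB97M-V/def2-TZVP//B3LYP-D3(BJ)/ma-def2-SVP (with p functions on hydrogen) in a conductor-like polarizable continuum model of water.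

The standard state of a dissolved species is the reference pressure or concentration at which its free energy is quoted. With the other standard state, the harmonic treatment brings a barrier that comes to 12.8 kcal/mol above the reactant at its lowest located minimum, in free energy (harmonic, 1 M) at ωB97M-V/def2-TZVP//B3LYP-D3(BJ)/ma-def2-SVP (with p functions on hydrogen) in a conductor-like polarizable continuum model of water. The same move with the Grimme treatment brings a barrier that comes to 12.5 kcal/mol above the reactant at its lowest located minimum, in free energy (low modes after Grimme, 1 M) at ωB97M-V/def2-TZVP//B3LYP-D3(BJ)/ma-def2-SVP (with p functions on hydrogen) in a conductor-like polarizable continuum model of water.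

One question is still open on the board: from where do we count? So far every number starts at the reactant at its lowest located minimum. The minimum at the reactant end of the path is a starting point of its own. The same saddle point has a barrier that comes to 12.7 kcal/mol above the minimum at the reactant end of the path, in electronic energy at ωB97M-V/def2-TZVP//B3LYP-D3(BJ)/ma-def2-SVP (with p functions on hydrogen) in a conductor-like polarizable continuum model of water.

Where does the step lead, then? The step has a -19.7 kcal/mol reaction energy between the minima at the two ends of the path, in electronic energy at ωB97M-V/def2-TZVP//B3LYP-D3(BJ)/ma-def2-SVP (with p functions on hydrogen) in a conductor-like polarizable continuum model of water. The calculation also shows a -20.1 kcal/mol reaction energy between the minima at the two ends of the path, in electronic energy at B3LYP-D3(BJ)/ma-def2-SVP (with p functions on hydrogen) in a conductor-like polarizable continuum model of water.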